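Both paths set out from the same molecule, `CC(=O)O[C@@H]1C(=O)C=C1Cl`, with its reacting atoms labelled in `CC(=O)O[C@@H:7]1[C:9](=O)[CH:4]=[C:3]1Cl`. It holds a four-membered ring made of four carbon atoms. C7 carries a hydrogen and the acetoxy group, joined through the ester oxygen. C9 is the carbonyl carbon of the ring. C4 carries a hydrogen, and C3 carries the chlorine. Going round the ring, C7 is joined to C9, C9 to C4, C4 to C3 by the double bond of the ring, and C3 back to C7.

What must change in this ring? The drawn reaction, `CC(=O)O[C@@H:7]1[C:9](=O)[CH:4]=[C:3]1Cl>>CC(=O)O/[CH:7]=[C:3](\Cl)[CH:4]=[C:9]=O`, answers for the bonds. C9-C7 breaks, and the ring opens. C9-C4 rises to a double bond, and the carbonyl oxygen stays on C9, giving a ketene end. C3-C7 rises to a double bond. C4-C3 drops to a single bond. The chlorine stays on C3 and the acetoxy group stays on C7. One bond breaks, none forms as drawn, and three change their order. The open chain runs from C7 through C3 and C4 to C9, and then on to the oxygen.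

Where, then, is the fork? The list of bonds holds none, as it reads alike on both paths. The fork lies in the new double bond between C3 and C7, which has chlorine and the C4 chain at one end, and hydrogen and the acetoxy group at the other. That double bond can come out in two forms. One path ends in the Z-alkene, `CC(=O)O/C=C(\Cl)C=C=O`, labelled `CC(=O)O/[CH:7]=[C:3](\Cl)[CH:4]=[C:9]=O`. The other ends in the E-alkene, `CC(=O)O/C=C(/Cl)C=C=O`, labelled `CC(=O)O/[CH:7]=[C:3](/Cl)[CH:4]=[C:9]=O`. The two paths therefore go by these names, the Z-alkene path and the E-alkene path, and their products share every atom and every connection.

That leaves several questions open. Where along the ring opening does each transition state stand? How high is each barrier? Do the two products lie apart in energy? And do the atoms of the breaking bond look different at the two saddle points?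

Take the position of the saddle points. For the structures that follow, by bond order is meant the Wiberg bond order in the IAO basis, by charge the IAO charge, at B3LYP-D3(BJ)/def2-SVP. Along the opening of the ring, the transition state is central in both paths.

Now the heights. Barriers are counted from the reactant at its lowest located minimum; unless something else is named they are given in electronic energy, in the gas phase, at ωB97M-V/def2-TZVP//B3LYP-D3(BJ)/def2-SVP. For this ring opening, going from the E-alkene path to the Z-alkene path lowers the barrier in electronic energy above the reactant at its lowest located minimum at ωB97M-V/def2-TZVP//B3LYP-D3(BJ)/def2-SVP in the gas phase by 10.2 kcal/mol, from 34.4 kcal/mol to 24.2 kcal/mol. With both barriers in place, the Z-alkene path is favoured over the E-alkene path, of the paths computed.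

What lies at the far end of each path? For the two open chains, the calculation has this result: the reaction energy in electronic energy between the separate, relaxed molecules of the two sides at ωB97M-V/def2-TZVP//B3LYP-D3(BJ)/def2-SVP in the gas phase on the E-alkene path, -2.0 kcal/mol, and that on the Z-alkene path, -1.2 kcal/mol, are about the same.

Next comes the breaking bond itself. Three quantities describe it at the saddle point: the distance between its two atoms and the charge on each of them. In the optimised structures, the two paths are about the same in the C9-C7 distance, the charge on C9 and the charge on C7, all at the transition state.

Last comes the energy of the same two saddle points at the level of their own geometries. Here the barrier in electronic energy above the reactant at its lowest located minimum at B3LYP-D3(BJ)/def2-SVP in the gas phase on the E-alkene path, 30.1 kcal/mol, is higher than that on the Z-alkene path, 20.2 kcal/mol.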